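`[CH:3]#[N+:6][NH-:7].CCOC[C:1]#[CH:2]`

Five atoms make up the ring in which the bonds change: C3, N6 and N7 from one molecule, C2 and C1 from the other. The reaction as drawn is `[CH:3]#[N+:6][NH-:7].CCOC[C:1]#[CH:2]>>CCOC[c:1]1[nH:7][n:6][cH:3][cH:2]1`. As drawn, from left to right, this step is a 1,3-dipolar cycloaddition of a nitrile imine to an alkyne.

The nitrile imine is `[CH:3]#[N+:6][NH-:7]`. It is a chain of three atoms: C3 carries one hydrogen and a triple bond to N6, N6 bears the formal positive charge, and N7 bears the formal negative charge and one hydrogen. The alkyne is `CCOC[C:1]#[CH:2]`. Its triple bond joins C1 and C2: C2 is the terminal carbon with its one hydrogen, and C1 carries the methylene group of the ethoxymethyl chain. The product is `CCOC[c:1]1[nH:7][n:6][cH:3][cH:2]1`.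

Two bonds form, C3-C2 and N7-C1, and with them the ring closes. The new ring runs C1, N7, N6, C3, C2 and back to C1, with the chain on C1 and the hydrogen still on N7. C3-N6 and C2-C1 are drawn triple on the left and stand in that ring on the right. The formal charges on N6 and N7 are absent from the product as drawn. C3 and C2 are the two ring carbons with a hydrogen each; N7 and C1 are the neighbouring atoms that carry the hydrogen on nitrogen and the chain.

Two conventions hold from here on. Unless something else is named, barriers are counted from the complex of the two partners and given in electronic energy, in the gas phase, at B3LYP-D3(BJ)/def2-SVP. The bond orders are of Wiberg's kind, in the IAO basis.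

The path has a single stage. Where on the path does the transition state lie? The transition state lies at 19% of the stretch of the path in which the bonds change.

How far have the bond changes come at the transition state? Judged by how far the bond changes have come at the transition state, 15% on average (under 40% early, over 60% late), the transition state is early; the per cent of the stretch says where it lies on the way, which is another measure.

How high is the transition state? The calculation finds a barrier of 8.3 kcal/mol at B3LYP-D3(BJ)/def2-SVP in the gas phase, in electronic energy, above the complex of the two partners. Next to it stands a barrier of 10.5 kcal/mol at ωB97M-V/def2-TZVP//B3LYP-D3(BJ)/def2-SVP in the gas phase, in electronic energy, above the complex of the two partners.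

Now the two pairs of atoms that join, C3 with C2 and N7 with C1. What distances and bond orders do these pairs show along the path? Once 19% of the stretch of the path in which the bonds change lies behind, the electronic energy at B3LYP-D3(BJ)/def2-SVP in the gas phase has come to 8.3 kcal/mol above the complex of the two partners; C3-C2 measures 2.30 Å (bond order 0.24), N7-C1 measures 2.47 Å (0.17).

And at a point further along, for the same pairs, C3 with C2 and N7 with C1? Once 49% of that stretch lies behind, the energy has come to -11.8 kcal/mol; C3-C2 measures 1.83 Å (bond order 0.77), N7-C1 measures 2.19 Å (0.55).

The point at 49% of that stretch is not the path's end: its energy stands 95.4 kcal/mol above the minimum at the product end of the path. For the step as a whole, the computed result is a reaction energy of -107.2 kcal/mol at B3LYP-D3(BJ)/def2-SVP in the gas phase, in electronic energy, between the minima at the two ends of the path.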